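What does it do to a ring-forming addition when the methyl group on the aldehyde carbon is replaced by a trifluoromethyl group and everything else stays as it is?

The structures come before any number. The diene `N#C[C:7]1=[CH:5][CH:4]=[CH:2]C1` is a five-membered carbon ring with a cyano group on C7. In one member it meets `FC(F)(F)[CH:3]=[O:6]`, in the other `C[CH:3]=[O:6]`. In both, C7-C3 forms and C2-O6 forms, and the reacting atoms make a ring of six at an exo transition state; the trifluoromethyl case reads `N#C[C:7]1=[CH:5][CH:4]=[CH:2]C1.FC(F)(F)[CH:3]=[O:6]>>N#C[C@:7]12C[C@H:2]([CH:4]=[CH:5]1)[O:6][C@H:3]2C(F)(F)F`. The varied group is attached to C3, an atom that itself receives a new bond, and C3 is joined directly to O6, which receives the other.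

What has to be known before two barriers can be set side by side? The convention: energies are given in electronic energy at ωB97M-V/def2-TZVP//B3LYP-D3(BJ)/def2-SVP in the gas phase, unless something else is named, and a barrier is counted from the separated molecules. With that fixed, the calculation finds that from the methyl member to the trifluoromethyl member the barrier in electronic energy above the separated molecules at ωB97M-V/def2-TZVP//B3LYP-D3(BJ)/def2-SVP in the gas phase goes down by 5.0 kcal/mol, from 23.0 kcal/mol to 18.0 kcal/mol.

Is the saddle point still built the same way? The group stands on C3. The bond to ask about is C7-C3. The trifluoromethyl member shows a C7-C3 distance of 2.06 Å at the transition state of the trifluoromethyl member, and the methyl member shows a C7-C3 distance of 2.09 Å at the transition state of the methyl member. Next comes the bond at the neighbouring atom O6, and here C2-O6 at the transition state of the methyl member, 1.90 Å, is shorter than that bond at the transition state of the trifluoromethyl member, 1.99 Å.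

A distance alone does not tell how much of a bond exists, and a second yardstick is needed: the bond orders are of Wiberg's kind, in the IAO basis, at B3LYP-D3(BJ)/def2-SVP. By that yardstick, the mean share of their change in bond order that the two forming bonds have made at the transition state of the methyl member, 48%, and that at the transition state of the trifluoromethyl member, 46%, are about the same. Within the methyl member, C7-C3 and C2-O6 are about equally far along at the transition state of the methyl member. How evenly do all the changing bonds move? In the computed bond orders, the synchronicity at the transition state of the trifluoromethyl member, 0.90, is smaller than that at the transition state of the methyl member, 0.99. As for the place along the path, the transition state is central in both members.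

Where does each step end? On the product side, the reaction energy in electronic energy between the separate, relaxed molecules of the two sides at ωB97M-V/def2-TZVP//B3LYP-D3(BJ)/def2-SVP in the gas phase for the trifluoromethyl member, -14.2 kcal/mol, is lower than that for the methyl member, -8.3 kcal/mol.

Does the effect on the barrier hang on the energy method chosen? At the geometry's own method, the barrier in electronic energy above the separated molecules at B3LYP-D3(BJ)/def2-SVP in the gas phase for the methyl member, 20.3 kcal/mol, is higher than that for the trifluoromethyl member, 13.9 kcal/mol.

One question remains for this pair. Which C2-O6 distance at the transition state goes with which barrier?

In this pair the lower barrier in electronic energy above the separated molecules at ωB97M-V/def2-TZVP//B3LYP-D3(BJ)/def2-SVP in the gas phase goes with the longer C2-O6 distance at the transition state.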